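The nitro member: `CC(=O)[N-:2][N+:6](C)=[CH2:7].C/[CH:8]=[CH:5]/[N+](=O)[O-]>>CC(=O)[N:2]1[N:6](C)[CH2:7][C@H:5]([N+](=O)[O-])[C@H:8]1C`

The formyl member: `CC(=O)[N-:2][N+:6](C)=[CH2:7].C/[CH:8]=[CH:5]/C=O>>CC(=O)[N:2]1[N:6](C)[CH2:7][C@@H:5](C=O)[C@@H:8]1C`

One class holds both reactions shown: taken from left to right as drawn, either one is a 1,3-dipolar cycloaddition of an azomethine imine to an alkene.

The nitro member carries a nitro group on C5 where the formyl member carries a formyl group; that is the single change between the two structures. Each left-hand side holds two molecules. One is the same azomethine imine in both members: C7 is a methylene carbon double-bonded to N6, N6 bears a methyl group and a formal plus charge, and N2 bears an acetyl group and a formal minus charge. The other is an alkene with a double bond between C5 and C8, and C8 bears a methyl group. Each right-hand side is one molecule with a five-membered ring, running N2, N6, C7, C5, C8 and back to N2. In both members the right-hand side has two bonds that the left-hand side lacks: C7-C5 and N2-C8. C7-N6 drops to a single bond, C5-C8 drops to a single bond, and the formal charges on N2 and N6 are gone. The changed group sits directly on C5 on each side, so it stands on an atom whose bonds change: on the left an alkene carbon, on the right a ring carbon bonded to C7 and C8.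

A reaction energy is, for both members, the difference between the separate, relaxed molecules of the two sides, left-hand side subtracted from right-hand side; which member has the lower, that is the more negative, reaction energy is said only for differences above 1.0 kcal/mol; the reaction energies compared come from the single level B3LYP-D3(BJ)/def2-SVP, for the gas phase; the structures of reactants and products were optimised once, at B3LYP-D3(BJ)/def2-SVP, and their harmonic frequencies come from that level too; the conditions behind a free energy are an ideal gas at 1 atm for each molecule, and 298.15 K; a product that is one molecule has less free motion than the two reactants had, and only the free energy counts that loss of entropy. Taken in electronic energy, the reaction energy is -46.8 kcal/mol in the nitro member's case and -42.8 kcal/mol in the formyl member's, so that the nitro member lies 4.0 kcal/mol lower. In free energy the nitro member shows a reaction energy of -28.3 kcal/mol, the formyl member one of -24.8 kcal/mol: the nitro member is lower in reaction energy by 3.5 kcal/mol. The formyl member's reaction energy less the nitro member's equals the energy of an exchange on paper, in which the formyl member's reaction runs forwards and the nitro member's backwards. The step from electronic energy to free energy changes the reaction energy of the nitro member by +18.5 kcal/mol and that of the formyl member by +18.0 kcal/mol: the difference goes from +4.0 kcal/mol to +3.5 kcal/mol, a change of 0.5 kcal/mol. Within the class (113 counted pairs from 146 reactions), one reaction energy shifts by 18.5 kcal/mol and a pair's difference by 0.6 kcal/mol (median sizes); in eight pairs out of ten the difference changes by 1.0 kcal/mol at most; 82 pairs can be ranked in electronic energy, and in free energy the ranking is unchanged in 72, reversed in none and lost, as too close, in 10; this pair is part of that count. If the pair is a new one of this class, estimate the difference in free energy by the one in electronic energy; eight times out of ten the two lie within 1.0 kcal/mol; the ranking is kept in 72 of 82 ranked pairs; for a single reaction energy the median shift is 18.5 kcal/mol, two times the difference's 0.6 kcal/mol or more; the 1.0 kcal/mol reflects how the differences scatter, not how accurate the harmonic treatment is. This pair's own difference changes by 0.5 kcal/mol between the two settings, within the rule's 1.0 kcal/mol; in electronic energy as in free energy, the lower reaction energy belongs to the nitro member.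

How often such an estimate holds was counted on some computed cases of the class; for further cases it may hold less often.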